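Start at the reactant end of the path, with the structures as drawn: `C/[N:7]=[C:5](\C1CCC1)[O:3][c:6]1ccccc1>>C[N:7]([C:5](C1CCC1)=[O:3])[c:6]1ccccc1`. As drawn, from left to right, this step is a Chapman rearrangement.

On the left, C5 carries the cyclobutyl ring, a double bond to N7 and a single bond to O3. N7 bears a methyl group. O3 links C5 to C6, a carbon of the phenyl ring, so the phenyl ring stands on oxygen.

On the right, the same phenyl ring stands on nitrogen, and N7 carries three groups: the methyl group, the phenyl ring and C5. C5 keeps its cyclobutyl ring and holds O3 as a carbonyl oxygen, so the drawn product is an amide.

Read from the two drawings, C6-N7 forms and C6-O3 breaks. O3-C5 rises to a double bond, and C5-N7 drops to a single bond. The methyl group stays on N7 and the cyclobutyl ring stays on C5.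

C6 is the atom that changes partners. The two bonds to watch along the path are C6-N7 and C6-O3. By bond order is meant the Wiberg bond order in the IAO basis. Energies are given in electronic energy at B3LYP-D3(BJ)/def2-SVP in the gas phase, unless something else is named, and a barrier is counted from the minimum at the reactant end of the path. At a point on the climb, which lengths and bond orders do C6-N7 and C6-O3 have? In the calculation, 23% into the stretch of the path in which the bonds change, the electronic energy at B3LYP-D3(BJ)/def2-SVP in the gas phase stands at 32.0 kcal/mol above the minimum at the reactant end of the path; C6-N7 is 2.02 Å long (bond order 0.22), C6-O3 is 1.53 Å long (0.82).

Where does the transition state lie? The transition state comes at 43% of the stretch of the path in which the bonds change, and judged by how far the bond changes have come, the transition state is central. The path has a single stage.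

How high does that transition state stand above the reactant end? The calculation finds a barrier of 40.3 kcal/mol in electronic energy above the minimum at the reactant end of the path at B3LYP-D3(BJ)/def2-SVP in the gas phase. Beside it stands a barrier of 40.5 kcal/mol in electronic energy above the minimum at the reactant end of the path at ωB97M-V/def2-TZVP//B3LYP-D3(BJ)/def2-SVP in the gas phase.

Past the transition state the same two bonds come back into view, with C6 still the atom to look at. What lengths and bond orders do C6-N7 and C6-O3 have beyond that saddle point? On the computed path, 50% into the stretch of the path in which the bonds change, the electronic energy at B3LYP-D3(BJ)/def2-SVP in the gas phase stands at 38.9 kcal/mol above the minimum at the reactant end of the path; C6-N7 is 1.77 Å long (bond order 0.63), C6-O3 is 1.77 Å long (0.45). The point at 50% of that stretch is not the path's end: its energy stands 58.4 kcal/mol above the minimum at the product end of the path. The calculation gives a -19.5 kcal/mol reaction energy in electronic energy between the minima at the two ends of the path at B3LYP-D3(BJ)/def2-SVP in the gas phase.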